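`C[C:8]1(C)[CH:9]=[CH:2][C:7](CC#N)=[CH:4][S:3]1`

Two methyl groups sit on C8, the saturated ring carbon, which is bonded to S3 and to C9 in a six-membered ring. S3 has C4 as its other neighbour, and C4 bears one hydrogen. C7, next to C4, carries a cyanomethyl group. The ring holds two double bonds, C9-C2 and C7-C4.

The step as drawn is `C[C:8]1(C)[CH:9]=[CH:2][C:7](CC#N)=[CH:4][S:3]1>>C[C:8](C)=[CH:9]/[CH:2]=[C:7](/CC#N)[CH:4]=[S:3]`.

The step drawn here, read from left to right, is a six-electron ring opening of a 2H-thiopyran, in which the bond from sulfur to the saturated ring carbon breaks, to an open-chain thiocarbonyl compound with a cis middle double bond.

The drawn structures settle which bonds change. S3-C8 breaks. S3-C4 rises to a double bond, C8-C9 rises to a double bond, and C2-C7 rises to a double bond. C9-C2 drops to a single bond, and C7-C4 drops to a single bond.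

The saddle point and the minima on both sides were optimised at B3LYP-D3(BJ)/def2-SVP, in the gas phase. How high is the barrier to this opening, and how far does that number differ from level to level? The setting, unless another is named: electronic energy, B3LYP-D3(BJ)/def2-SVP, the gas phase, with a barrier measured from the reactant at its lowest located minimum. On these structures, the opening has a barrier of 24.1 kcal/mol above the reactant at its lowest located minimum, in electronic energy at B3LYP-D3(BJ)/def2-SVP in the gas phase.

What do single points on the same structures give at the other levels? First comes a barrier of 23.9 kcal/mol above the reactant at its lowest located minimum, in electronic energy at B3LYP/def2-SVP//B3LYP-D3(BJ)/def2-SVP in the gas phase. Next in line, with a change of basis set, stands a barrier of 23.3 kcal/mol above the reactant at its lowest located minimum, in electronic energy at B3LYP-D3(BJ)/6-31G(d)//B3LYP-D3(BJ)/def2-SVP in the gas phase. A second functional brings a barrier of 29.8 kcal/mol above the reactant at its lowest located minimum, in electronic energy at M06-2X/6-311+G(d,p)//B3LYP-D3(BJ)/def2-SVP in the gas phase. A change of basis set on that functional gives a barrier of 30.8 kcal/mol above the reactant at its lowest located minimum, in electronic energy at M06-2X/def2-TZVP//B3LYP-D3(BJ)/def2-SVP in the gas phase. A third functional ends the series with a barrier of 32.2 kcal/mol above the reactant at its lowest located minimum, in electronic energy at ωB97M-V/def2-TZVP//B3LYP-D3(BJ)/def2-SVP in the gas phase.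

How much energy separates the two ends of the step? The calculation finds a reaction energy of 8.5 kcal/mol between the reactant and the product, each at its lowest located minimum, in electronic energy at B3LYP-D3(BJ)/def2-SVP in the gas phase. In the same order of levels, the single points start with a reaction energy of 4.9 kcal/mol between the reactant and the product, each at its lowest located minimum, in electronic energy at B3LYP/def2-SVP//B3LYP-D3(BJ)/def2-SVP in the gas phase. The next is a reaction energy of 7.2 kcal/mol between the reactant and the product, each at its lowest located minimum, in electronic energy at B3LYP-D3(BJ)/6-31G(d)//B3LYP-D3(BJ)/def2-SVP in the gas phase. The second functional has a reaction energy of 13.2 kcal/mol between the reactant and the product, each at its lowest located minimum, in electronic energy at M06-2X/6-311+G(d,p)//B3LYP-D3(BJ)/def2-SVP in the gas phase, and with its other basis set a reaction energy of 13.0 kcal/mol between the reactant and the product, each at its lowest located minimum, in electronic energy at M06-2X/def2-TZVP//B3LYP-D3(BJ)/def2-SVP in the gas phase. The third functional has a reaction energy of 15.1 kcal/mol between the reactant and the product, each at its lowest located minimum, in electronic energy at ωB97M-V/def2-TZVP//B3LYP-D3(BJ)/def2-SVP in the gas phase.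

How far does each barrier stand from the value at the level of the geometry? The dispersion term comes first: at B3LYP-D3(BJ)/def2-SVP, in electronic energy, the D3(BJ) dispersion term moves the barrier, counted from the reactant at its lowest located minimum, by 0.2 kcal/mol: the two values count as about the same. Then the basis set: in electronic energy in the gas phase, the change from B3LYP-D3(BJ)/def2-SVP to B3LYP-D3(BJ)/6-31G(d)//B3LYP-D3(BJ)/def2-SVP moves the barrier, counted from the reactant at its lowest located minimum, by 0.8 kcal/mol: the two values count as about the same. For the second functional, in electronic energy in the gas phase, the change from B3LYP-D3(BJ)/def2-SVP to M06-2X/6-311+G(d,p)//B3LYP-D3(BJ)/def2-SVP raises the barrier, counted from the reactant at its lowest located minimum, by 5.7 kcal/mol. With its other basis set, in electronic energy in the gas phase, the change from B3LYP-D3(BJ)/def2-SVP to M06-2X/def2-TZVP//B3LYP-D3(BJ)/def2-SVP raises the barrier, counted from the reactant at its lowest located minimum, by 6.7 kcal/mol. The third functional remains: in electronic energy in the gas phase, the change from B3LYP-D3(BJ)/def2-SVP to ωB97M-V/def2-TZVP//B3LYP-D3(BJ)/def2-SVP raises the barrier, counted from the reactant at its lowest located minimum, by 8.1 kcal/mol.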